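The bonds to be made and broken lie in the labelled reaction `O=[C:5]1[CH2:7][C@:6](c2ccccc2Cl)(C(F)(F)F)[O:2]1>>O=[C:5]=[O:2].FC(F)(F)[C:6](c1ccccc1Cl)=[CH2:7]`. The step drawn here, read from left to right, is a loss of carbon dioxide from a beta-lactone ([2+2] cycloreversion to an alkene). C7-C5 breaks, and C6-O2 breaks in the same step. Each of these two bonds is a single bond of the four-membered ring of the reactant, whose ring atoms are C5, O2, C6 and C7. C5 is the carbonyl carbon of the lactone and carries an exocyclic oxygen through a double bond, and O2 is the ring oxygen of the lactone. C6 is a stereocentre bearing a trifluoromethyl group and a phenyl ring, and that phenyl ring has a chlorine atom at the position ortho to its bond to C6. C7 is a methylene carbon with two hydrogens and no further substituent. C7-C6 rises to a double bond, the carbon-carbon double bond of the alkene product. O2-C5 rises to a double bond, and C5 ends with two double bonds to oxygen in carbon dioxide. In the alkene C7 is a methylene end, while C6 has three neighbours and is no stereocentre. The reactant is one neutral molecule with no formal charge on any atom, and the drawn products are two neutral molecules. Each barrier stands above the reactant at its lowest located minimum; every barrier here is an electronic energy at B3LYP-D3(BJ)/def2-SVP; the structures are the gas-phase ones throughout, and a solvent model is laid on them in single-point calculations. The barrier of this step is 41.3 kcal/mol in the gas phase, 39.4 kcal/mol in a conductor-like polarizable continuum model of toluene, a shift of -1.9 kcal/mol with the change of medium. Among the steps counted for the class, 172 in all, a median shift of -2.1 kcal/mol is found, and a span of -3.5 kcal/mol to -0.3 kcal/mol for eight of ten; this step belongs to those counted and lies within that span. For a further step that belongs to this class, the estimate of the barrier in the conductor-like model of toluene is the value in the gas phase less 2.1 kcal/mol, the margin being 1.8 kcal/mol, the span's greatest distance from the median; no error of a continuum model is in that margin, only the spread of the shift; with 1.8 kcal/mol of margin on 2.1 kcal/mol, eight cases of ten share the sign of the shift, while its size runs from -3.5 kcal/mol to -0.3 kcal/mol. With this step's own numbers the rule reads 41.3 kcal/mol less 2.1 kcal/mol, or 39.2 kcal/mol, beside 39.4 kcal/mol computed in the conductor-like model of toluene; the gap, 0.2 kcal/mol, lies inside the margin; the barrier in the gas phase, left as it is, lies 1.9 kcal/mol from the value computed in the conductor-like model of toluene. On the same geometries the more reliable ωB97M-V/def2-TZVP gives this step a gas-phase barrier of 49.4 kcal/mol.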